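`CCO[C@@H:8](C)[C:2](=O)[CH:5]=[N+:4]=[N-:1]`

Start with the bonds. C8-C5 forms. C8-C2 breaks. C5-N4 breaks. I read this off `CCO[C@@H:8](C)[C:2](=O)[CH:5]=[N+:4]=[N-:1]>>CCO[C@@H:8](C)[CH:5]=[C:2]=O.[N:4]#[N:1]`.

In the reactant `CCO[C@@H:8](C)[C:2](=O)[CH:5]=[N+:4]=[N-:1]`, C8 carries the ethoxy group and a methyl group, and it is bonded to the carbonyl carbon C2. C2 is bonded to C5, and C5 holds the diazo unit through N4, with N1 at the end. In the product `CCO[C@@H:8](C)[CH:5]=[C:2]=O`, C8 is bonded to C5, and C2 keeps its oxygen at the end of the chain. So C8 moves from one carbon to its neighbour. N4 and N1 leave as `N#N`. All of this happens in the same step. I commit to that reading and move on.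

The saddle point and the minima on both sides were optimised at B3LYP-D3(BJ)/def2-SVP. Every other level is a single point on those structures.

What is open? How high is the climb to this saddle point? And what does each of the other levels do to that number?

I need a convention before any energy: what follows is electronic energy at B3LYP-D3(BJ)/def2-SVP in the gas phase wherever nothing else is named, with each barrier counted from the reactant at its lowest located minimum.

I take the shifts one level at a time, and I start by keeping the name and changing only the basis set. Set against B3LYP-D3(BJ)/def2-SVP, B3LYP-D3(BJ)/def2-TZVP//B3LYP-D3(BJ)/def2-SVP lowers the barrier, counted from the reactant at its lowest located minimum, by 4.7 kcal/mol, both in electronic energy in the gas phase. Next level. Set against B3LYP-D3(BJ)/def2-SVP, M06-2X/6-31G(d)//B3LYP-D3(BJ)/def2-SVP lowers the barrier, counted from the reactant at its lowest located minimum, by 1.3 kcal/mol, both in electronic energy in the gas phase. Next level. Set against B3LYP-D3(BJ)/def2-SVP, PBE0-D3(BJ)/def2-TZVP//B3LYP-D3(BJ)/def2-SVP moves the barrier, counted from the reactant at its lowest located minimum, by 0.0 kcal/mol, which counts as about the same, both in electronic energy in the gas phase. One is left. Set against B3LYP-D3(BJ)/def2-SVP, ωB97M-V/def2-TZVP//B3LYP-D3(BJ)/def2-SVP lowers the barrier, counted from the reactant at its lowest located minimum, by 6.7 kcal/mol, both in electronic energy in the gas phase.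

Now the barriers themselves, in the same order of levels. For the migration of C8 with departure of dinitrogen, keeping the structures of the saddle point and of the minima on both sides as B3LYP-D3(BJ)/def2-SVP gave them, the barrier in electronic energy above the reactant at its lowest located minimum in the gas phase is 44.9 kcal/mol at B3LYP-D3(BJ)/def2-SVP, 40.2 kcal/mol at B3LYP-D3(BJ)/def2-TZVP, 43.6 kcal/mol at M06-2X/6-31G(d), 44.9 kcal/mol at PBE0-D3(BJ)/def2-TZVP and 38.2 kcal/mol at ωB97M-V/def2-TZVP.

That leaves the other side of the step. Where do the ketene and dinitrogen lie against the reactant? At the geometry's own level I find a reaction energy in electronic energy between the separate, relaxed molecules of the two sides at B3LYP-D3(BJ)/def2-SVP in the gas phase that comes to -21.8 kcal/mol. The next calculation yields a reaction energy in electronic energy between the separate, relaxed molecules of the two sides at B3LYP-D3(BJ)/def2-TZVP//B3LYP-D3(BJ)/def2-SVP in the gas phase that comes to -28.1 kcal/mol. Then comes a reaction energy in electronic energy between the separate, relaxed molecules of the two sides at M06-2X/6-31G(d)//B3LYP-D3(BJ)/def2-SVP in the gas phase that comes to -27.9 kcal/mol. The fourth entry is a reaction energy in electronic energy between the separate, relaxed molecules of the two sides at PBE0-D3(BJ)/def2-TZVP//B3LYP-D3(BJ)/def2-SVP in the gas phase that comes to -24.3 kcal/mol. I close the row with a reaction energy in electronic energy between the separate, relaxed molecules of the two sides at ωB97M-V/def2-TZVP//B3LYP-D3(BJ)/def2-SVP in the gas phase that comes to -33.6 kcal/mol.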